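Which bonds have to be made and broken in `CO[C:2](=[O:5])[CH-:9][N+:8]#[C:3]c1ccc(C#N)cc1>>CO[c:2]1[o:5][c:3](-c2ccc(C#N)cc2)[n:8][cH:9]1`, and what does the calculation give for this step?

One bond has to be made, C3-O5, and no bond has to be broken outright. The step drawn here, read from left to right, is a ring closure of a C-acyl nitrile ylide to an oxazole.

The reactant is an open chain with formal charges on two neighbouring atoms: a minus on C9 and a plus on N8. C9 carries one hydrogen and is bonded to C2 of a methyl ester group, in which C2 bears the carbonyl oxygen O5 and a methoxy group. N8 is joined by a triple bond to C3, and C3 carries a benzene ring with a cyano group in the para position. The product is an oxazole, a five-membered ring with no formal charge on any atom. Its ring runs from O5 through C3, N8, C9 and C2 back to O5. The new bond C3-O5 joins the carbonyl oxygen of the ester group to the carbon of the triple bond. C2-O5 drops to a single bond. C3-N8, a triple bond in the reactant, drops to a double bond when the ring is written with localised bonds. C9-C2 rises to a double bond. C2 now bears two singly bonded oxygens, O5 and the oxygen of the methoxy group, and the ester group is gone as such. C3 has two neighbours in the reactant and three in the product: O5, N8 and the benzene ring.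

The energies are electronic, in the gas phase; each reaction energy is taken between the reactant and the product, each at its lowest located minimum; one set of geometries, optimised at B3LYP-D3(BJ)/def2-SVP, serves both levels. For this step the calculation gives a reaction energy of -25.0 kcal/mol at B3LYP-D3(BJ)/def2-SVP and of -32.5 kcal/mol at ωB97M-V/def2-TZVP: a shift of -7.5 kcal/mol. Within the class, over 54 counted steps, the shift has its median at -7.9 kcal/mol; -8.7 kcal/mol to -6.6 kcal/mol holds eight of ten; this step is among those counted and lies inside that span. For a further step in this class, the class's rule gives that step's reaction energy at ωB97M-V/def2-TZVP as the one at B3LYP-D3(BJ)/def2-SVP less 7.9 kcal/mol; 1.3 kcal/mol is the margin (how far that span reaches from its median); the margin is on the shift between the two levels alone, not on how accurate either level is. Applied to this step, the rule turns -25.0 kcal/mol into -32.9 kcal/mol (less 7.9 kcal/mol), where ωB97M-V/def2-TZVP gives -32.5 kcal/mol, a gap of 0.4 kcal/mol, inside the margin; if the 7.9 kcal/mol is left out, the gap comes to 7.5 kcal/mol.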